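Two bonds have to be made in `C[Si](C)(C)[CH:8]=[N+:5]=[N-:2].[CH:1]#[CH:3]>>C[Si](C)(C)[C@@H:8]1[N:5]=[N:2][CH:3]=[CH:1]1`: C8-C1 and N2-C3. The drawing shows no bond broken outright. C8-N5 drops to a single bond, and C1-C3, a triple bond on the left of the arrow, stands as a double bond on the right. C8 carries the trimethylsilyl group and one hydrogen on both sides of the arrow. In the product, C1 is bonded to C8 and C3 to N2, and C8, N5, N2, C3 and C1 make up a ring of five atoms.

As drawn, from left to right, this step is a 1,3-dipolar cycloaddition of a diazo compound to an alkyne.

At the saddle point the reacting atoms form a ring of five atoms. That saddle point and the minima on both sides were optimised at B3LYP-D3(BJ)/def2-SVP in the gas phase, and every other level discussed here is a single point on those structures. Three questions are open. How high is the barrier at each level? What reaction energy does each level give? How far does each barrier differ from the one at the level of the optimisation?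

For all that comes next, read every energy as electronic energy at B3LYP-D3(BJ)/def2-SVP in the gas phase unless the sentence names something else, and every barrier as measured from the separated molecules.

The discussion begins with the level of the optimisation, where the calculation finds a barrier of 12.9 kcal/mol in electronic energy above the separated molecules at B3LYP-D3(BJ)/def2-SVP in the gas phase. The first single point gives the step a barrier of 17.4 kcal/mol in electronic energy above the separated molecules at B3LYP/6-31G(d)//B3LYP-D3(BJ)/def2-SVP in the gas phase. The second assigns it a barrier of 13.8 kcal/mol in electronic energy above the separated molecules at PBE0-D3(BJ)/def2-TZVP//B3LYP-D3(BJ)/def2-SVP in the gas phase. With the third, the computed step has a barrier of 18.4 kcal/mol in electronic energy above the separated molecules at M06-2X/def2-TZVP//B3LYP-D3(BJ)/def2-SVP in the gas phase. The series closes with a barrier of 17.0 kcal/mol in electronic energy above the separated molecules at ωB97X-D/6-311+G(d,p)//B3LYP-D3(BJ)/def2-SVP in the gas phase.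

The product side comes next, in the same order of levels. Starting again from the level of the optimisation, the calculation arrives at a reaction energy in electronic energy between the separate, relaxed molecules of the two sides at B3LYP-D3(BJ)/def2-SVP in the gas phase that comes to -57.1 kcal/mol. The first single point yields a reaction energy in electronic energy between the separate, relaxed molecules of the two sides at B3LYP/6-31G(d)//B3LYP-D3(BJ)/def2-SVP in the gas phase that comes to -54.8 kcal/mol. From the second comes a reaction energy in electronic energy between the separate, relaxed molecules of the two sides at PBE0-D3(BJ)/def2-TZVP//B3LYP-D3(BJ)/def2-SVP in the gas phase that comes to -62.6 kcal/mol. The third provides a reaction energy in electronic energy between the separate, relaxed molecules of the two sides at M06-2X/def2-TZVP//B3LYP-D3(BJ)/def2-SVP in the gas phase that comes to -53.9 kcal/mol. The series ends with a reaction energy in electronic energy between the separate, relaxed molecules of the two sides at ωB97X-D/6-311+G(d,p)//B3LYP-D3(BJ)/def2-SVP in the gas phase that comes to -58.6 kcal/mol.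

That leaves the third question, which concerns the barrier alone and takes each single point in turn against the level where the structures were found. For the first of them, set against B3LYP-D3(BJ)/def2-SVP, B3LYP/6-31G(d)//B3LYP-D3(BJ)/def2-SVP raises the barrier, counted from the separated molecules, by 4.5 kcal/mol, both in electronic energy in the gas phase. For the second, set against B3LYP-D3(BJ)/def2-SVP, PBE0-D3(BJ)/def2-TZVP//B3LYP-D3(BJ)/def2-SVP moves the barrier, counted from the separated molecules, by 0.9 kcal/mol, which counts as about the same, both in electronic energy in the gas phase. Turning to the third, set against B3LYP-D3(BJ)/def2-SVP, M06-2X/def2-TZVP//B3LYP-D3(BJ)/def2-SVP raises the barrier, counted from the separated molecules, by 5.5 kcal/mol, both in electronic energy in the gas phase. Finally, set against B3LYP-D3(BJ)/def2-SVP, ωB97X-D/6-311+G(d,p)//B3LYP-D3(BJ)/def2-SVP raises the barrier, counted from the separated molecules, by 4.1 kcal/mol, both in electronic energy in the gas phase.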